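Before any number is trusted, what do the drawn structures say? The reactant is `C/[CH:9]=[C:4](/N)C[C:5](O)=[O:6]`. C9 carries a methyl group and one hydrogen, and it is joined by a double bond to C4. C4 bears the amino group and a methylene group, and that methylene group leads on to C5. C5 is the carbon of the carboxylic acid group: it holds a hydroxyl group and is joined by a double bond to O6. The two double bonds are thus linked through one saturated carbon.

The product is `C[C@H:9]1[O:6][C@@:5]2(O)C[C@:4]21N`. What must change to get there? C5-C4 forms, and C9-O6 forms as well. C4-C9 drops to a single bond, and C5-O6 drops to a single bond. As drawn, the product holds a three-membered carbon ring made of C4, C5 and the methylene carbon, joined along one edge to a four-membered ring that contains the oxygen. The amino group stays on C4, the hydroxyl group on C5 and the methyl group on C9.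

At the saddle point the reacting atoms C4, C5, O6 and C9 form a ring of four atoms. That is where the structures stop speaking. How high is the barrier? And how far does the answer depend on the level at which the energy is taken?

A convention has to be fixed before either question can be put: the level is B3LYP-D3(BJ)/def2-SVP in the gas phase and the energies are given in electronic energy, unless something else is named; a barrier is counted from the minimum at the reactant end of the path. The saddle point and the minima on both sides were optimised at that level, and the other two levels are single points on those structures.

What does leaving out the dispersion term do to the number? As computed, in electronic energy in the gas phase, the change from B3LYP-D3(BJ)/def2-SVP to B3LYP/def2-SVP//B3LYP-D3(BJ)/def2-SVP moves the barrier, counted from the minimum at the reactant end of the path, by 0.5 kcal/mol, which counts as about the same.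

What about the third level, which differs in both parts of its name? Here, in electronic energy in the gas phase, the change from B3LYP-D3(BJ)/def2-SVP to M06-2X/def2-TZVP//B3LYP-D3(BJ)/def2-SVP moves the barrier, counted from the minimum at the reactant end of the path, by 0.7 kcal/mol, which counts as about the same.

Only now the heights themselves, in the same order of levels: the barrier in electronic energy above the minimum at the reactant end of the path in the gas phase, always with the saddle point and the minima on both sides as optimised at B3LYP-D3(BJ)/def2-SVP, comes to 83.4 kcal/mol at B3LYP-D3(BJ)/def2-SVP, 83.8 kcal/mol at B3LYP/def2-SVP and 84.1 kcal/mol at M06-2X/def2-TZVP.

One question is left: where does the product minimum lie against the reactant minimum? At the geometry's own level the calculation finds a reaction energy in electronic energy between the minima at the two ends of the path at B3LYP-D3(BJ)/def2-SVP in the gas phase that comes to 54.5 kcal/mol. The second level yields a reaction energy in electronic energy between the minima at the two ends of the path at B3LYP/def2-SVP//B3LYP-D3(BJ)/def2-SVP in the gas phase that comes to 54.4 kcal/mol. The third level has a reaction energy in electronic energy between the minima at the two ends of the path at M06-2X/def2-TZVP//B3LYP-D3(BJ)/def2-SVP in the gas phase that comes to 48.7 kcal/mol.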